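Let us put the step on the board: `C(/C(c1c(cccc1)Cl)=O)(=C\Nc1ccc(cc1)[C:7]#[CH:9])C(NCCC)=O.c1(ccc(cc1)[N:6]=[N+:8]=[N-:5])OC>>O(C)c1ccc(-[n:6]2[c:7]([cH:9][n:5][n:8]2)-c2ccc(N/C=C(/C(c3c(Cl)cccc3)=O)C(=O)NCCC)cc2)cc1`

The bonds to make are C9-N5 and C7-N6, and no drawn bond has to break. Three bonds of the reactants need our attention all the same. C9-C7 is the triple bond of the substrate, and N6-N8 and N8-N5 are the two double bonds of the anisyl azide as we draw it. The product has a new five-membered ring, with two carbons and three nitrogens.

The reaction is a cycloaddition of an azide to a terminal alkyne that gives the 1,5-triazole.

Now the neighbours of the reacting atoms. C9 carries only its hydrogen. C7 carries a benzene ring, and para to C7 on that ring stands an amino nitrogen, linked to a carbon-carbon double bond with the propylamide and the chlorobenzoyl group on its far carbon. N6 carries the anisyl ring, with the methoxy group para to N6. N8 is the central azide nitrogen, with the formal positive charge, and N5 is the terminal one, with the formal negative charge. As drawn, C7 bonds to the substituted end of the azide, and the two aryl rings stand on adjacent atoms of the new ring in the product. The origin of both energies and geometries is OrbMol v2 (a neural network potential). The potential approximates ωB97M-V/def2-TZVPD. A small network trained on similar steps at the potential's target DFT level corrected geometries and energies alike.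

What does the transition state look like? How far apart are the atoms of each new bond there, and do the two contacts have one length? C7-N6 at the transition state, 2.19 Å, is longer than C9-N5, 2.07 Å. For scale, the computation gives a C9-N5 distance of 1.36 Å at the path's product end and C7-N6 at 1.36 Å at the product end.

One note for the board: Wiberg bond orders and charges were taken from GFN2-xTB. How much bonding do the two new contacts carry? The transition state has a C9-N5 bond order of 0.32 at the saddle and a C7-N6 bond order of 0.21. And what do the three bonds of the reactants look like in that same structure? Here we read a C9-C7 bond order of 2.51 in the transition structure, an N6-N8 bond order of 1.44 and an N8-N5 bond order of 2.05.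

Which partner gives charge, and which receives it? The substrate has given up electron density at the transition state, and the anisyl azide has taken up electron density at the saddle point.

That leaves the energies, so we fix our terms.

Gas-phase electronic energy is meant, measured from the two partners' complex.

How high is the climb to this transition state? The calculation puts it at a 26.7 kcal/mol barrier. And where does the step end? On the product side we have a reaction energy of -60.7 kcal/mol between the minima at either end. The barrier is counted from one conformer and arrangement of the partners, and a lower one is not ruled out.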